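At the reactant end of the path, before any bond has started to change, the two molecules of `COC(=O)[C:4](C#N)=[N+:5]=[N-:2].CS[CH:6]=[CH2:1]>>COC(=O)[C@@:4]1(C#N)[N:5]=[N:2][C@@H:6](SC)[CH2:1]1` are still separate. The step drawn here, read from left to right, is a 1,3-dipolar cycloaddition of a diazo compound to an alkene. The diazo compound `COC(=O)[C:4](C#N)=[N+:5]=[N-:2]` offers a chain of three reacting atoms: the carbon C4, the inner nitrogen N5 and the terminal nitrogen N2. As drawn, C4 is doubly bonded to N5 and N5 is doubly bonded to N2, with a formal positive charge on N5 and a formal negative charge on N2. C4 carries no hydrogen. Its two remaining bonds go to the carbonyl carbon of a methyl ester group and to the carbon of a cyano group, so both groups sit directly on a reacting atom. The alkene `[CH2:1]=[CH:6]SC` offers two reacting atoms. C1 is its methylene end, with two hydrogens and no other group. C6 carries one hydrogen and a sulfur atom, and that sulfur bears a methyl group, so a methylthio group sits directly on C6. The two ends of the chain now meet the two alkene carbons. Two bonds form in the same step: C4-C1, a new carbon-carbon bond, and N2-C6, a new carbon-nitrogen bond. C4-N5 drops to a single bond, and C1-C6 drops to a single bond. N5-N2 is drawn as a double bond on both sides of the arrow. No bond breaks in the reaction as drawn. At the saddle point the reacting atoms C4, N5, N2, C6 and C1 form a ring of five atoms, and the ester carbonyl group is s-cis to the reacting C4-N5 double bond. The product `COC(=O)[C@:4]1(C#N)[CH2:1][C@H:6](SC)[N:2]=[N:5]1` is a neutral molecule with a five-membered ring of three carbons and two nitrogens, joined in the sequence C4, N5, N2, C6, C1. In that ring C4 keeps the ester and cyano groups and stands next to N5, while C6 keeps the methylthio group and its hydrogen and stands next to N2. C1 remains a methylene group, now linking C4 and C6. Both C4 and C6 are drawn with a defined configuration. How far a bond has come means the share that it has made of its change in Wiberg bond order between the path's two ends; energies are electronic, at B3LYP-D3(BJ)/def2-SVP, in the gas phase, counted from the complex of the two partners. 24.7 kcal/mol is the barrier, -14.8 kcal/mol the reaction energy. At the saddle point C4-C1 measures 2.18 Å (bond order 0.39) and N2-C6 measures 2.13 Å (bond order 0.38). At the saddle point the two forming bonds have come 39% of their way on the mean; its class, 657 steps computed alike, has a median of 34%, with eight of ten from 27% to 39%: this step lies at the upper edge of that span, within a point of its end. Halved at the median of their reaction energies, -23.3 kcal/mol, these steps show a median of 32% at the saddle points of the more downhill half and of 37% in the other half: in this class the bonds have come less far at the saddle points of the more downhill steps; this step is of the less downhill half. Three classes computed alike, in the order of their median reaction energies, each with that median and with the median of how far the bonds have come at its saddle points: a 1,3-dipolar cycloaddition of an azomethine imine to an alkyne, 57 steps: -58.7 kcal/mol, 24%; this step's class, 657 steps: -23.3 kcal/mol, 34%; an electrocyclic ring opening of a cyclobutenone to a vinylketene, 632 steps: -1.5 kcal/mol, 59%. Eight of ten or more of the steps of this step's class keep within 7 points of its median; allow for as much on a next step of the class; less far the more downhill that next step is. For steps of this kind the more reliable ωB97M-V/def2-TZVP puts the reaction energy about 8 kcal/mol lower than B3LYP-D3(BJ)/def2-SVP does, which would make it about -23 kcal/mol for this step. At ωB97M-V/def2-TZVP the median reaction energy for this step's class would be about -31 kcal/mol in place of -23.3 kcal/mol.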